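Which bonds have to be made and broken in `C[C:7](=[CH2:6])[C:1](C(F)(F)F)=[N+:4]=[N-:3]>>C[C:7]1=[C:1](C(F)(F)F)[N:4]=[N:3][CH2:6]1`?

The step drawn here, read from left to right, is a 1,5-electrocyclisation of a vinyldiazo compound to a 3H-pyrazole.

C6-N3 is the bond to be made, and no bond is broken as drawn.

What does the reactant offer at the two ends of that bond? It is an open chain of five heavy atoms: C6, C7, C1, N4 and N3. C6 is a methylene end, double-bonded to C7, and C7 bears a methyl group. C7 is joined by a single bond to C1, which carries the trifluoromethyl group and the diazo unit. C1 is double-bonded to N4, and N4 is double-bonded to N3, with a positive formal charge on N4 and a negative one on N3.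

Which other bonds change as drawn? C6-C7 drops to a single bond, and C7-C1 rises to a double bond. The double bond from C1 to nitrogen is drawn single in the product.

What is new in the product? A five-membered ring, closed by C6-N3, now holds both nitrogens. The ring has a methylene carbon at C6, and it carries no formal charges.

Counted from the reactant at its lowest located minimum: electronic energies, gas phase, geometries from B3LYP-D3(BJ)/def2-SVP throughout.

-0.4 kcal/mol: by so much this step's barrier moves from B3LYP/def2-SVP, 25.8 kcal/mol, to B3LYP-D3(BJ)/def2-SVP, 25.4 kcal/mol.

Eight of ten of the 65 steps of its class computed alike show a move between -0.7 kcal/mol and -0.1 kcal/mol, with a median of -0.3 kcal/mol: this step lies inside that span.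

The class's median move is small, -0.3 kcal/mol, so it is the allowance that counts; for a next step computed alike expect the barrier at B3LYP-D3(BJ)/def2-SVP within 0.4 kcal/mol of its barrier at B3LYP/def2-SVP plus the class's median: eight of ten or more of the counted steps lay inside.

Left as it stands, this step's 25.8 kcal/mol at B3LYP/def2-SVP lies 0.4 kcal/mol from its barrier at B3LYP-D3(BJ)/def2-SVP; with the median added the sum reads 25.5 kcal/mol and misses by 0.1 kcal/mol: within the allowance.

The 65 steps counted include this step.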